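Question: how does the ring of `[H]/N=[C:8]1/[CH2:4][O:5][N:6](C)[CH2:3]1` come apart into `[CH2-]/[O+]=N\C` and `C=C=N`, where on the path does the transition state lie, and what does the climb cost?

Answer. No bond has to be made; two ring bonds have to go. C4-C8 breaks, and C3-N6 breaks. The labelled reaction is `[H]/N=[C:8]1/[CH2:4][O:5][N:6](C)[CH2:3]1>>C/[N:6]=[O+:5]\[CH2-:4].N=[C:8]=[CH2:3]`. The reactant is a five-membered ring whose members are C8, C4, O5, N6 and C3. C8 carries the imine nitrogen outside the ring, and N6 carries a methyl group. Cutting the two bonds named leaves two fragments. One holds C4, O5 and N6 with the methyl group, and it is drawn with a negative formal charge on C4 and a positive one on O5. The other holds C3, C8 and the imine nitrogen, with C8 drawn doubly bonded to both of its neighbours. In the drawings, C3-C8 rises to a double bond and so does O5-N6.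

Three things are open. Does the path have one stage or several? Where in the stretch of bond change does the transition state stand? How high is the barrier?

Two conventions come in ahead of the numbers. Throughout, bond orders are Wiberg bond orders in the IAO basis and charges are IAO charges. Likewise, energies are given in electronic energy at B3LYP-D3(BJ)/def2-SVP in the gas phase, unless something else is named, and a barrier is counted from the minimum at the reactant end of the path.

On the shape of the path, the calculation finds that along the path the bonds change in one stage.

Now follow the two ring bonds from the reactant end. The things to look at in the middle of the stretch are the two distances across the opening ring and the bond order that remains in each. 50% into the stretch of the path in which the bonds change, the electronic energy at B3LYP-D3(BJ)/def2-SVP in the gas phase stands at 74.7 kcal/mol above the minimum at the reactant end of the path; C4-C8 is 1.96 Å long (bond order 0.64), C3-N6 is 2.31 Å long (0.57). For each bond the midpoint of its own change can also be located: C3-N6 is half changed at 54% of the stretch of the path in which the bonds change, and C4-C8 is half changed at 59% of that stretch.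

The next thing to find is the top of the path. In the computed profile the transition state comes at 72% of that stretch, and judged by how far the bond changes have come, the transition state is late. The saddle point stands for an 85.2 kcal/mol barrier in electronic energy above the minimum at the reactant end of the path at B3LYP-D3(BJ)/def2-SVP in the gas phase. A single-point energy on the same geometries yields a 93.9 kcal/mol barrier in electronic energy above the minimum at the reactant end of the path at ωB97M-V/def2-TZVP//B3LYP-D3(BJ)/def2-SVP in the gas phase.

What remains is the far side of the saddle point. There the question is how much of the two ring bonds is left between the fragments, and where the energy stands once the bond change is all but done. 99% into the stretch of the path in which the bonds change, the electronic energy at B3LYP-D3(BJ)/def2-SVP in the gas phase stands at 79.4 kcal/mol above the minimum at the reactant end of the path; C4-C8 is 2.66 Å long (bond order 0.06), C3-N6 is 2.68 Å long (0.06).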